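`C[C:1]#[CH:5].c1cc([S:6][OH:2])ccn1`

On the left a methyl group sits on C1 and a single hydrogen on C5, the two ends of the carbon-carbon triple bond, while S6 carries a pyridine ring, attached at the carbon para to the ring nitrogen, and O2 carries H2: `C[C:1]#[CH:5].c1cc([S:6][OH:2])ccn1>>C[C:1](=[CH2:5])[S@:6](c1ccncc1)=[O:2]`. The step drawn here, read from left to right, is a syn addition of a sulfenic acid to an alkyne over five centres, giving the vinyl sulfoxide. The left side is two neutral molecules, propyne and the pyridine sulfenic acid; the right side is one neutral molecule, in which the pyridine ring and the three-carbon chain share S6. New on the product side are C1-S6 and C5-H2; gone is O2-H2. On the right, sulfur is bonded to C1, the carbon bearing the methyl group, and the former H2 is bonded to C5, the terminal carbon, now a methylene end with two hydrogens. C1-C5 is drawn triple on the left and double on the right. The sulfur-oxygen link is drawn single in the acid and double in the sulfoxide, with O2 now a terminal oxygen. S6 is a stereocentre in the product, and the drawing gives one of its two mirror forms. In this class two molecules become one; a reaction energy here is the product side's energy less the reactant side's, taken between the separate, relaxed molecules of the two sides; a single level serves throughout, B3LYP-D3(BJ)/def2-SVP in the gas phase, for geometries and harmonic frequencies too. This step's reaction energy is -22.9 kcal/mol in electronic energy and -20.1 kcal/mol with zero-point energy: a correction of +2.8 kcal/mol. Zero-point energy is what vibrations hold even at absolute zero; one molecule made from two has more vibrations than the two had together. Class aside, over 22,029 computed steps in which two molecules become one, none larger than 28 non-hydrogen atoms, around a median of +4.5 kcal/mol, four in five of the corrections lie from +3.4 kcal/mol to +5.6 kcal/mol; without a class to go by, the estimate is the electronic reaction energy plus 4.5 kcal/mol, give or take 1.1 kcal/mol. That margin comes from the classes counted, most of them cycloadditions, and holds less often outside them. In this one class 289 steps are counted: median correction +2.9 kcal/mol, four fifths of them between +2.7 kcal/mol and +3.1 kcal/mol; this step's own correction lies inside that range. With the class known, add 2.9 kcal/mol to a further step's electronic reaction energy to get the one with zero-point energy, with a margin of 0.2 kcal/mol, that range's farthest reach from its median; such a margin covers the correction alone and says nothing of how accurate either reaction energy is. The coarser rule, worked on this step, gives -18.4 kcal/mol where the calculation has -20.1 kcal/mol: 1.7 kcal/mol apart, outside the coarser rule's margin of 1.1 kcal/mol. The class's rule, worked likewise: -22.9 kcal/mol plus 2.9 kcal/mol gives -20.0 kcal/mol, 0.1 kcal/mol from the computed -20.1 kcal/mol, inside the class's margin of 0.2 kcal/mol; on this step the class's rule is the closer of the two.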